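`O=C(C(F)(F)F)[C:3](CCC/[CH:9]=[CH:2]/[CH:5]=[CH2:6])=[CH2:4]`

Start with the bonds: which ones have to be made, and which have to change, among C2, C3, C4, C5, C6 and C9 in `O=C(C(F)(F)F)[C:3](CCC/[CH:9]=[CH:2]/[CH:5]=[CH2:6])=[CH2:4]>>O=C(C(F)(F)F)[C@:3]12CCC[C@H:9]1[CH:2]=[CH:5][CH2:6][CH2:4]2`? As drawn, from left to right, this step is an intramolecular Diels-Alder reaction. Two bonds form, C6-C4 and C9-C3. No bond breaks outright. C6-C5, C2-C9 and C4-C3 each drop to a single bond, and C5-C2 rises to a double bond.

What is the reactant, then? You have one open chain, with everything in a single molecule. At one end stands the diene, the four carbons C9, C2, C5 and C6, with double bonds between C9 and C2 and between C5 and C6, and a single bond between C2 and C5. The double bond at C9 is drawn trans. C6 is a terminal methylene carbon; C5 and C2 each carry one hydrogen. C9 carries one hydrogen and the tether. What is the tether? Three methylene groups in a row, running from C9 to C3. C3 belongs to the other double bond, the one to C4, and C4 is a second terminal methylene carbon. What else sits on C3? A trifluoroacetyl group: a ketone carbonyl whose carbon also bears a trifluoromethyl group. C3 carries no hydrogen at all.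

And what is new in the product? Two rings share the C9-C3 bond. One is six-membered, with C3, C4, C6, C5, C2 and C9 around it and its one double bond between C2 and C5. The other is five-membered, closed by the tether. C3 is now a quaternary carbon bearing the trifluoroacetyl group, and C9 keeps its hydrogen; both are drawn as stereocentres with a defined configuration.

Gas phase, electronic energies, barriers from the reactant at its lowest located minimum; the geometries come from B3LYP-D3(BJ)/def2-SVP. The barrier of this step: 18.6 kcal/mol at B3LYP-D3(BJ)/def2-SVP; 24.1 kcal/mol at ωB97M-V/def2-TZVP; the move, +5.5 kcal/mol. Over 329 steps of the class, computed alike, that change has a median of +5.0 kcal/mol; its middle eight tenths run from +4.1 kcal/mol to +6.1 kcal/mol: this step lies inside that span. Add the class's median to a barrier at B3LYP-D3(BJ)/def2-SVP: in eight of ten or more of these steps the sum lay within 1.1 kcal/mol of the barrier at ωB97M-V/def2-TZVP; on a next step of the class allow for as much. Held against this step: the sum, 23.6 kcal/mol, lies 0.5 kcal/mol from the barrier at ωB97M-V/def2-TZVP, 24.1 kcal/mol: inside the allowance.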